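`Clc1ccc(/[CH:4]=[S+:6]/[O-:9])cc1.CS[C:5]#[C:8]C`

Two new bonds have to be made here: C4-C8 forms and O9-C5 forms. No atom leaves and nothing is cut off entirely. C4-S6 drops to a single bond, and C8-C5 drops from a triple bond to a double bond. The whole change, as drawn, is `Clc1ccc(/[CH:4]=[S+:6]/[O-:9])cc1.CS[C:5]#[C:8]C>>CS[C:5]1=[C:8](C)[C@H:4](c2ccc(Cl)cc2)[S:6][O:9]1`.

Take the two starting materials in turn. The first is `Clc1ccc(/[CH:4]=[S+:6]/[O-:9])cc1`. Its carbon C4 is double-bonded to sulfur S6, and S6 carries oxygen O9; S6 is drawn with a positive charge and O9 with a negative one. C4 bears one hydrogen and a para-chlorophenyl ring, and that ring is drawn trans to O9. The chlorine sits on the far side of the benzene ring, away from the reacting atoms, and takes no part in any bond change.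

The second starting material is `CS[C:5]#[C:8]C`, a plain two-carbon triple bond with one small group at each end. C5 carries a methylthio group, attached through its sulfur, and C8 carries a methyl group.

The product is `CS[C:5]1=[C:8](C)[C@H:4](c2ccc(Cl)cc2)[S:6][O:9]1`, a five-membered ring holding one oxygen, one sulfur and three carbons. Walking round it from O9, the atoms run S6, C4, C8, C5 and back to O9. Each group stays on the atom it started on. The methylthio group is now on C5, which is also bonded to the ring oxygen O9. The methyl group is on C8, the other end of the remaining double bond. The para-chlorophenyl ring and the hydrogen are on C4, now a saturated carbon between S6 and C8, and drawn as a stereocentre.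

This reaction's class has a card, which rests on 39 reactions of our own computing; each is, as drawn, a 1,3-dipolar cycloaddition of a sulfine (a thiocarbonyl oxide) to an alkyne, and has a path that joins its two ends; all of them pair a thiocarbonyl S-oxide with an internal alkyne, and vary in the group trans to the oxygen on the thiocarbonyl S-oxide's hydrogen-bearing carbon and in the group on the triple bond across from the methyl group. At ωB97M-V/def2-TZVP//B3LYP-D3(BJ)/def2-SVP in the gas phase, all energies are electronic; a barrier counts from the separated molecules. The card's barriers have a median of 21.2 kcal/mol; eight of ten lie between 17.9 kcal/mol and 24.1 kcal/mol. As an estimate for a member left out, the median of the others has a mean absolute error of 2.0 kcal/mol; for 49% of the members it lies within two kcal/mol. Left out in its turn, this reaction is given 21.3 kcal/mol. Computed for this reaction itself, the barrier is 17.6 kcal/mol. This barrier lies under the lower end of the span in which eight of ten of the card's barriers lie. At 3.7 kcal/mol too high, the estimate's miss is larger than the card's mean error of 2.0 kcal/mol. At the saddle point, for C4-C8 eight of ten of the card's reactions have 2.16 Å to 2.31 Å, the card estimates 2.28 Å, and the calculation gives 2.06 Å; for O9-C5 eight of ten of the card's reactions have 2.09 Å to 2.28 Å, the card estimates 2.20 Å, and the calculation gives 2.55 Å. By how far its bonds have changed, this is an early transition state.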